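Which groups sit on or next to the reacting atoms? The labelled reaction has them all: `O=[C:2]=[C:4](Cl)Cl.COC(OC)[C:1]#[C:3]C(F)(F)F>>COC(OC)[C:1]1=[C:3](C(F)(F)F)[C:2](=O)[C:4]1(Cl)Cl`.

As drawn, from left to right, this step is a [2+2] cycloaddition of a ketene with an alkyne to a cyclobutenone.

What is the molecule on the ketene side? It is `O=[C:2]=[C:4](Cl)Cl`, a chain of oxygen, C2 and C4 joined by two double bonds. C2 bears the oxygen and no further group. C4 bears two chlorine atoms.

What is the alkyne? It is `COC(OC)[C:1]#[C:3]C(F)(F)F`, with a triple bond between C1 and C3. C1 bears a carbon that carries two methoxy groups and one hydrogen. C3 bears the trifluoromethyl group. Neither alkyne carbon has a hydrogen of its own.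

What stands on the product side? A single molecule, `COC(OC)[C:1]1=[C:3](C(F)(F)F)[C:2](=O)[C:4]1(Cl)Cl`, with a ring of four carbon atoms: C1, C3, C2 and C4 in that order. C2 is the carbonyl carbon of the ring.

Which bonds are new? Two bonds form, C4-C1 and C2-C3. C4-C1 ties the carbon with the two chlorine atoms to the alkyne carbon next to the two methoxy groups. C2-C3 ties the carbonyl carbon to the alkyne carbon with the trifluoromethyl group.

Which bonds are gone? C4-C2 drops to a single bond. C3-C1, drawn triple on the left, is drawn double on the right, the one double bond of the ring.

The energies are electronic, in the gas phase; each reaction energy is taken between the separate, relaxed molecules of the two sides; the geometries come from B3LYP-D3(BJ)/def2-SVP and stay the same at both levels.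

This step's reaction energy is -61.6 kcal/mol at B3LYP-D3(BJ)/def2-SVP and -58.3 kcal/mol at ωB97M-V/def2-TZVP, a shift of +3.3 kcal/mol.

Among the 108 steps counted for this class, the shift has its median at +2.4 kcal/mol; +0.3 kcal/mol to +3.7 kcal/mol holds eight of ten; this step is among those counted and lies inside that span.

As to a further step of the class, add 2.4 kcal/mol to the value at B3LYP-D3(BJ)/def2-SVP, and the result estimates that step's reaction energy at ωB97M-V/def2-TZVP, allowing 2.1 kcal/mol (how far that span reaches from its median); it is the shift's spread that the margin measures: how near either level comes to the true value is another matter; 2.1 kcal/mol of margin on a median of 2.4 kcal/mol is more than half: what carries to a further step is the direction of the shift more than its size.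

For this step the rule yields -61.6 kcal/mol plus 2.4 kcal/mol, that is -59.2 kcal/mol, where ωB97M-V/def2-TZVP gives -58.3 kcal/mol; the difference, 0.9 kcal/mol, is inside the margin; without the median shift the two values lie 3.3 kcal/mol apart.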